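`CO[C:7]1=[CH:4][CH:1]=[CH:2][C@@H:8]1[SiH3:9]>>CO[C@@:7]1([SiH3:9])[CH:4]=[CH:1][CH:2]=[CH:8]1`

`c1coc([C:7]2=[CH:4][CH:1]=[CH:2][C@H:8]2[SiH3:9])n1>>c1coc([C@@:7]2([SiH3:9])[CH:8]=[CH:2][CH:1]=[CH:4]2)n1`

Read from left to right, both reactions drawn here are of one class: each is a [1,5]-sigmatropic shift of a silyl group around a cyclopentadiene ring.

One group separates the two starting materials: the methoxy member carries a methoxy group on C7, where the oxazol-2-yl member carries an oxazol-2-yl ring, joined through its carbon between oxygen and nitrogen. Each reactant is a cyclopentadiene, a five-membered carbon ring. Going round it, the atoms run C7, C4, C1, C2, C8, and C8 is bonded back to C7. As drawn, C7-C4 and C1-C2 are the double bonds. C8 is the ring carbon outside them: it holds a hydrogen and the silyl group, whose silicon is Si9. In both reactions Si9-C7 forms and Si9-C8 breaks, so the silyl group passes to the neighbouring ring carbon. C7-C4 drops to a single bond, and C1-C2 drops to a single bond. C8-C2 rises to a double bond, and C4-C1 rises to a double bond. The changed group sits on C7, an atom that gains a bond, and C7 stands next to C8, the atom that parts with silicon. Each product is again a cyclopentadiene, now with C7 as the ring carbon outside the double bonds. There C7 bears the silyl group and the methoxy group in the methoxy member, and the silyl group and the oxazol-2-yl ring in the oxazol-2-yl member.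

No lower barrier is named where the two lie within 1.0 kcal/mol; the numbers compared are barriers at B3LYP-D3(BJ)/def2-SVP in the gas phase; for either member a barrier is the height above the reactant at its lowest located minimum; the geometries come from B3LYP-D3(BJ)/def2-SVP for both kinds of energy, the harmonic frequencies from the same level; a free energy here means 298.15 K and an ideal gas at 1 atm for every molecule.

For the methoxy member the barrier in electronic energy is 20.9 kcal/mol, for the oxazol-2-yl member it is 18.0 kcal/mol; the gap is 2.9 kcal/mol, and the lower barrier is the oxazol-2-yl member's.

The barriers in free energy are 21.2 kcal/mol for the methoxy member and 18.2 kcal/mol for the oxazol-2-yl member: the oxazol-2-yl member has the lower one, by 3.0 kcal/mol.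

From electronic energy to free energy the methoxy member's barrier moves by +0.3 kcal/mol and the oxazol-2-yl member's by +0.2 kcal/mol; the gap between the two, counted as the oxazol-2-yl member's barrier less the methoxy member's, changes from -2.9 kcal/mol to -3.0 kcal/mol, by 0.1 kcal/mol.

Taking the counted pairs of the class together, 132 pairs of 107 reactions, a single barrier moves by a median of 0.5 kcal/mol, the gap of a pair by a median of 0.3 kcal/mol, signs left aside; eight of ten gaps keep within 0.6 kcal/mol; the order that is called in electronic energy, in 98 pairs, stands in free energy in 93, is turned round in none and is too close to call in 5; this pair is among those counted.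

If a further pair of this class is in question, the gap in electronic energy carries over to free energy as it is, within 0.6 kcal/mol in eight cases of ten; against a gap's 0.3 kcal/mol, a barrier's own median move is 0.5 kcal/mol: more, but not twice as much; these numbers are on the change of the kind of energy alone, not on how true the harmonic treatment is.

The gap of this pair moves by 0.1 kcal/mol, which lies within the 0.6 kcal/mol of eight in ten; the order of the two holds, with the oxazol-2-yl member the lower in electronic energy as in free energy.

How often such an estimate holds was counted on some computed cases of the class; for further cases it may hold less often.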